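The cyanomethyl member: `[CH:6]#[N+:2][CH2-:1].N#CC[CH:8]=[CH2:3]>>N#CC[C@@H:8]1[CH2:1][N:2]=[CH:6][CH2:3]1`

The allyl member: `[CH:6]#[N+:2][CH2-:1].C=CC[CH:8]=[CH2:3]>>C=CC[C@@H:8]1[CH2:1][N:2]=[CH:6][CH2:3]1`

Each of the two reactions drawn here, read from left to right, is a 1,3-dipolar cycloaddition of a nitrile ylide to an alkene.

Same in both: one partner is the nitrile ylide, with C6 as a terminal carbon triple-bonded to N2, which carries the formal plus charge, and C1 as a methylene end with the formal minus charge. Same too: the other partner has a terminal C3 double-bonded to C8, and C8 bears one hydrogen and one group. Two bonds form in each reaction, C6-C3 and C1-C8. No bond breaks outright: C3-C8 drops to a single bond, and the carbon-nitrogen triple bond ends up double. The group on C8 is the one change: cyanomethyl in the cyanomethyl member, allyl in the allyl member. It sits directly on an atom that takes a new bond, and its own nitrile or terminal alkene stays as drawn. Each product is a five-membered cyclic imine, ring atoms C8, C1, N2, C6 and C3, with the group still on C8.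

The barriers are given in electronic energy, all of them at B3LYP-D3(BJ)/def2-SVP; both media use one set of geometries, optimised in the gas phase; a gap is called only where it is larger than 1.0 kcal/mol; either member's barrier starts from the separated molecules.

In the gas phase one finds a barrier of 3.2 kcal/mol for the cyanomethyl member and of 5.3 kcal/mol for the allyl member, a gap of 2.1 kcal/mol with the cyanomethyl member as the lower.

In a conductor-like polarizable continuum model of toluene the calculation gives 4.6 kcal/mol for the cyanomethyl member and 6.4 kcal/mol for the allyl member: the cyanomethyl member has the lower barrier, by 1.8 kcal/mol.

With the change of medium the cyanomethyl member's barrier moves by +1.4 kcal/mol and the allyl member's by +1.1 kcal/mol; the gap, the allyl member's barrier less the cyanomethyl member's, goes from +2.1 kcal/mol to +1.8 kcal/mol: a move of 0.3 kcal/mol.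

For the 84 pairs counted in this class, which 96 reactions make up, the same change of medium moves a barrier by 1.1 kcal/mol in the median and a pair's gap by 0.3 kcal/mol, sizes without sign; eight of ten gaps move by 0.5 kcal/mol or less; the order that is called in the gas phase, in 57 pairs, stands in the conductor-like model of toluene in 55, is turned round in none and is too close to call in 2; the class's count takes in this pair too.

Where a further pair of the class comes in, the gap in the conductor-like model of toluene is usually found within 0.5 kcal/mol of the gap in the gas phase; a single barrier is another matter: its median move, 1.1 kcal/mol, is at least twice the gap's, 0.3 kcal/mol; how true the continuum model is lies outside these numbers.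

This pair's gap moves by 0.3 kcal/mol, within the allowance of 0.5 kcal/mol; the pair's order holds: the cyanomethyl member has the lower barrier in the gas phase and in the conductor-like model of toluene.

How often such an estimate holds was counted on some computed cases of the class; for further cases it may hold less often.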